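Which bonds have to be made and broken here, atom label by atom label? Look at the reaction as drawn: `C[c:1]1[n:5][n:7](-c2cccc(-c3ccncc3)c2)[c:2](=O)[o:6]1>>C[C:1]#[N+:5][N-:7]c1cccc(-c2ccncc2)c1.O=[C:2]=[O:6]`. As drawn, from left to right, this step is a loss of carbon dioxide from a 1,3,4-oxadiazol-2(3H)-one to a nitrile imine. Now to that question: none forms, and two break, C1-O6 and N7-C2.

Start with the reactant, `C[c:1]1[n:5][n:7](-c2cccc(-c3ccncc3)c2)[c:2](=O)[o:6]1`. You have a five-membered ring of C1, N5, N7, C2 and O6, in which N5 and N7 are bonded to each other and O6 links C1 to C2. What sits on the reacting atoms? C1 carries a methyl group. C2 carries a carbonyl oxygen outside the ring. N7 carries a phenyl ring, and that phenyl ring has a pyridine ring at its meta position, joined through the pyridine carbon opposite the nitrogen.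

Now cut C1-O6 and N7-C2 and see what you hold. One fragment is C2 with two oxygens, O6 and the carbonyl oxygen. C2-O6 rises to a double bond, and you have carbon dioxide, `O=C=O`. The other fragment, `C[C:1]#[N+:5][N-:7]c1cccc(-c2ccncc2)c1`, is an open chain running from C1 through N5 to N7. How is that chain drawn? C1-N5 is a triple bond, N5 has a formal positive charge, and N7 has a formal negative charge.

The structures are the gas-phase ones throughout, and a solvent model is laid on them in single-point calculations; all barriers rest on electronic energies from B3LYP-D3(BJ)/def2-SVP; each barrier stands above the reactant at its lowest located minimum. This step has a barrier of 53.8 kcal/mol in the gas phase and one of 51.6 kcal/mol in a conductor-like polarizable continuum model of toluene, and the shift is -2.2 kcal/mol. Across the 111 steps counted in this class, this change of medium moves the barrier by -2.1 kcal/mol in the median; -2.8 kcal/mol to -1.4 kcal/mol covers eight of ten steps; this step belongs to those counted and lies within that span. If a further step of this class is in question, take 2.1 kcal/mol off the value in the gas phase, and the result estimates that step's barrier in the conductor-like model of toluene, the margin being 0.7 kcal/mol, the farthest that the span runs from its median; the margin takes up the spread of the shift: how near a continuum model comes to a real solvent is another matter. This step's barrier by the rule is 53.8 kcal/mol less 2.1 kcal/mol, which is 51.7 kcal/mol; the calculation in the conductor-like model of toluene gives 51.6 kcal/mol, a distance of 0.1 kcal/mol, inside the margin; had nothing been taken off, 2.2 kcal/mol would lie between the two.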